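The ring in which the bonds change has five atoms at the saddle point of the step `CC[N+:4](=[CH2:2])[O-:8].C[C:6](C)=[N:1]CC#N>>CC[N:4]1[CH2:2][N:1](CC#N)[C:6](C)(C)[O:8]1`: C2, N4, O8, C6 and N1. As drawn, from left to right, this step is a 1,3-dipolar cycloaddition of a nitrone to an imine. What does the drawing alone tell us? In the nitrone, N4 carries an ethyl group and a formal positive charge, O8 carries a formal negative charge, and C2 is a methylene end joined to N4 by a double bond. In the imine, C6 carries two methyl groups and is joined to N1 by a double bond, and N1 carries the cyanomethyl group. Two bonds form, C2-N1 and O8-C6. C2-N4 drops to a single bond, and so does N1-C6. The saddle point is endo: the cyanomethyl group on N1, the partner imine's nitrogen, points to the side of the dipole's middle atom, N4.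

Where was this structure found? The saddle point and the minima on both sides were optimised at B3LYP-D3(BJ)/def2-SVP, and every other level named below is a single point on those geometries. Two questions stay open. How high does the saddle point stand above the separated molecules? And how much of any answer belongs to the level at which the question is put? What follows is electronic energy at B3LYP-D3(BJ)/def2-SVP in the gas phase, with each barrier counted from the separated molecules, wherever nothing else is named. The climb to the saddle point comes out as a barrier of 5.6 kcal/mol at B3LYP-D3(BJ)/def2-SVP in the gas phase, in electronic energy, above the separated molecules. The step as a whole carries a reaction energy of -23.9 kcal/mol at B3LYP-D3(BJ)/def2-SVP in the gas phase, in electronic energy, between the separate, relaxed molecules of the two sides.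

One level settles neither question, so what does a single point at M06-2X/6-31G(d) make of this saddle point? The climb there comes out as a barrier of 6.7 kcal/mol at M06-2X/6-31G(d)//B3LYP-D3(BJ)/def2-SVP in the gas phase, in electronic energy, above the separated molecules. How large is the shift against the geometry's own level? In electronic energy in the gas phase, the change from B3LYP-D3(BJ)/def2-SVP to M06-2X/6-31G(d)//B3LYP-D3(BJ)/def2-SVP raises the barrier, counted from the separated molecules, by 1.1 kcal/mol. For the whole step, this single point gives a reaction energy of -33.1 kcal/mol at M06-2X/6-31G(d)//B3LYP-D3(BJ)/def2-SVP in the gas phase, in electronic energy, between the separate, relaxed molecules of the two sides.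

A sceptic asks the same three things of ωB97X-D/def2-SVP. The saddle point there stands at a barrier of 7.4 kcal/mol at ωB97X-D/def2-SVP//B3LYP-D3(BJ)/def2-SVP in the gas phase, in electronic energy, above the separated molecules. And the shift? In electronic energy in the gas phase, the change from B3LYP-D3(BJ)/def2-SVP to ωB97X-D/def2-SVP//B3LYP-D3(BJ)/def2-SVP raises the barrier, counted from the separated molecules, by 1.8 kcal/mol. The whole step, finally, comes to a reaction energy of -30.7 kcal/mol at ωB97X-D/def2-SVP//B3LYP-D3(BJ)/def2-SVP in the gas phase, in electronic energy, between the separate, relaxed molecules of the two sides. Outside that comparison, for steps of this kind the more reliable ωB97M-V/def2-TZVP puts the reaction energy about 3 kcal/mol higher than ωB97X-D/def2-SVP does, which would make it about -28 kcal/mol for this step.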